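`C[C:2](C)=[N+:7]([O-])[O-].CC(C)([N+](=O)[O-])[CH:3]=[O:5]`

C2-C3 is the bond to be made in `C[C:2](C)=[N+:7]([O-])[O-].CC(C)([N+](=O)[O-])[CH:3]=[O:5]>>CC(C)([N+](=O)[O-])[C@@H:3]([C:2](C)(C)[N+:7](=O)[O-])[O-:5]`. In the same step, C2-N7 drops to a single bond, C3-O5 drops to a single bond and the bond from N7 to one of its oxygens rises to a double bond. The step drawn here, read from left to right, is an addition of a nitronate to an aldehyde, the carbon-carbon step of the Henry reaction. Partner A is `C[C:2](C)=[N+:7]([O-])[O-]`, which bears C2 and N7, and partner B is `CC(C)([CH:3]=[O:5])[N+](=O)[O-]`, which bears C3 and O5.

I start with what stands on the reacting atoms. C2 carries two methyl groups and the double bond to N7, and N7 bears two oxygens. C3 is an aldehyde carbon with one hydrogen and the double bond to O5. Its neighbour is a carbon with two methyl groups and a nitro group. That neighbour has no hydrogen left. Partner A carries one negative charge overall, and partner B is neutral overall. In the product, C2 and C3 are each joined to four atoms, and O5 bears a formal negative charge.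

Four things are open for anyone planning this step. How far has the new bond come at the saddle point? What has become of the two double bonds by then? How much charge has crossed between the partners, and in which direction? How high is the climb, and where does the step end?

By bond order is meant the Wiberg bond order in the IAO basis, by charge the IAO charge, at B3LYP-D3(BJ)/ma-def2-SVP (with p functions on hydrogen). The optimised transition state has C2-C3 at 2.05 Å at the transition state and a bond order of 0.46 for C2-C3. C2-C3 stands at 56% of its change in bond order. The two double bonds of the drawing show a bond order of 1.10 for C2-N7 and a bond order of 1.49 for C3-O5. This is a central transition state.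

Now the charge. Partner A has given up 0.51 e of charge at the transition state, and partner B has taken up 0.51 e of charge at the transition state. What happens at the two ends of the new bond? For the aldehyde end, the calculation has C3 with a charge of 0.27 e at the reactant end of the path and C3 with a charge of 0.18 e at the transition state. At the other end stand C2 with a charge of -0.01 e at the reactant end of the path and C2 with a charge of 0.00 e at the transition state.

Then comes the question a chemist at the planning stage asks of any step: how high is the climb? The level is B3LYP-D3(BJ)/def2-TZVP//B3LYP-D3(BJ)/ma-def2-SVP (with p functions on hydrogen) in a conductor-like polarizable continuum model of dimethyl sulfoxide, the energies are given in electronic energy with zero-point energy and a barrier is counted from the complex of the two partners, unless something else is named; the geometries were optimised in that medium too. How much does the answer move with the functional? Keeping the structures of the saddle point and of the minima on both sides as B3LYP-D3(BJ)/ma-def2-SVP (with p functions on hydrogen) gave them, the barrier in electronic energy with zero-point energy above the complex of the two partners in a conductor-like polarizable continuum model of dimethyl sulfoxide is 5.5 kcal/mol at B3LYP-D3(BJ)/ma-def2-SVP (with p functions on hydrogen), 6.5 kcal/mol at M06-2X/def2-TZVP, 3.3 kcal/mol at PBE0-D3(BJ)/def2-TZVP, 7.6 kcal/mol at ωB97X-D/def2-TZVP and 6.2 kcal/mol at B3LYP-D3(BJ)/def2-TZVP. And where does the step end? Its end point comes with a reaction energy that comes to 4.9 kcal/mol between the minima at the two ends of the path, in electronic energy with zero-point energy at B3LYP-D3(BJ)/def2-TZVP//B3LYP-D3(BJ)/ma-def2-SVP (with p functions on hydrogen) in a conductor-like polarizable continuum model of dimethyl sulfoxide.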